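`FC(F)(F)[c:5]1[n:8][n:6][n:7](Cc2ccccc2)[n:3]1`

A: Start with the groups on the ring. Both tetrazoles carry a trifluoromethyl group on C5, and the two differ only in the group on N7. In `FC(F)(F)[c:5]1[n:8][n:6][n:7](Cc2ccccc2)[n:3]1` that group is benzyl, with a methylene carbon between N7 and the phenyl ring. In `FC(F)(F)c1cccc(-[n:7]2[n:6][n:8][c:5](C(F)(F)F)[n:3]2)c1` it is 3-(trifluoromethyl)phenyl, with the ring bonded directly to N7.

B: Where does the change sit relative to the reacting atoms?

A: On a reacting atom. C5-N8 and N7-N6 break, and N6 and N8 leave as dinitrogen. In the drawn product, C5 and N3 share a triple bond, N3 bears the formal positive charge and N7 the formal negative one.

B: From the structures alone, what would one expect of the group on N7?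

A: The forecaster reasoned that electron density would gather on N7 as N7-N6 stretched. The forecaster expected a ring bonded directly to N7 to take that density into its conjugated system. It thought the meta trifluoromethyl group would make this even more favorable. It judged that the methylene carbon of the benzyl group would insulate N7 from the phenyl ring. It concluded that the 3-(trifluoromethyl)phenyl member would have the lower barrier, and it guessed a figure for the gap between the two barriers. What follows is electronic energy at ωB97M-V/def2-TZVP on geometries from B3LYP-D3(BJ)/def2-SVP in the gas phase wherever nothing else is named, with each barrier counted from the minimum at the reactant end of the path. Concerning the order of the two barriers, the blind forecast that the 3-(trifluoromethyl)phenyl member would have the lower barrier holds: the barrier in electronic energy above the minimum at the reactant end of the path at ωB97M-V/def2-TZVP//B3LYP-D3(BJ)/def2-SVP in the gas phase for the 3-(trifluoromethyl)phenyl member, 47.5 kcal/mol, is lower than that for the benzyl member, 52.4 kcal/mol. The blind forecast of 4.0 kcal/mol for the gap by which the 3-(trifluoromethyl)phenyl member would lie below the other, both barriers taken in electronic energy above the minimum at the reactant end of the path at ωB97M-V/def2-TZVP//B3LYP-D3(BJ)/def2-SVP in the gas phase, came out 0.9 kcal/mol too small, which counts as a hit.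

B: Seen from the benzyl member, what is the difference?

A: The barrier in electronic energy above the minimum at the reactant end of the path at ωB97M-V/def2-TZVP//B3LYP-D3(BJ)/def2-SVP in the gas phase of the benzyl member lies 4.9 kcal/mol above that of the 3-(trifluoromethyl)phenyl member.

B: The changed group stands on N7, and N7-N6 is the breaking bond at that atom. C5-N8 is the other breaking bond. How far has each come at the transition state of each member?

A: By bond order is meant the Wiberg bond order in the IAO basis, at B3LYP-D3(BJ)/def2-SVP. For these two bonds, the two members are about the same in the mean share of their change in bond order that the two breaking bonds have made, the share of its change in bond order that C5-N8 has made, the share of its change in bond order that N7-N6 has made and the synchronicity, all at the transition state.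

B: Where on the path does each saddle point stand?

A: The transition state is late in both members.

B: And the far end of the step, with dinitrogen released?

A: The reaction energy in electronic energy between the minima at the two ends of the path at ωB97M-V/def2-TZVP//B3LYP-D3(BJ)/def2-SVP in the gas phase for the 3-(trifluoromethyl)phenyl member, 20.7 kcal/mol, is lower than that for the benzyl member, 23.7 kcal/mol.

B: What do the calculations behind the geometries give for the barriers?

A: For the benzyl tetrazole they give a barrier for the benzyl member of 44.8 kcal/mol in electronic energy above the minimum at the reactant end of the path at B3LYP-D3(BJ)/def2-SVP in the gas phase. Beside it stands a barrier for the 3-(trifluoromethyl)phenyl member of 39.2 kcal/mol in electronic energy above the minimum at the reactant end of the path at B3LYP-D3(BJ)/def2-SVP in the gas phase.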